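`Fc1ccc([N:8]=[N+:2]=[N-:9])cc1.COC[C:1]#[CH:4]>>COC[c:1]1[n:8](-c2ccc(F)cc2)[n:2][n:9][cH:4]1`

`Fc1ccc([N:8]=[N+:2]=[N-:9])cc1.CO[C:1]#[CH:4]>>CO[c:1]1[n:8](-c2ccc(F)cc2)[n:2][n:9][cH:4]1`

As drawn, from left to right, either reaction is a 1,3-dipolar cycloaddition of an azide to an alkyne.

The single change between the two structures lies on C1, the alkyne carbon that carries no hydrogen: the methoxymethyl member has a methoxymethyl group there, and the methoxy member has a methoxy group there. In the methoxy member the oxygen is bonded directly to C1, whereas in the methoxymethyl member a methylene carbon stands between C1 and the oxygen. The other alkyne carbon, C4, is a terminal carbon bearing one hydrogen in both alkynes. The azide is common to both reactions: a phenyl ring with a fluorine atom para to the azide group, whose chain runs from N8, bonded to the ring, through the central N2 to the terminal N9. Two bonds form in each reaction, N8-C1 and N9-C4, and the changed group sits on C1, an atom that gains one of them. As drawn, neither reaction parts two bonded atoms: C1-C4 and N2-N9 remain as bonds of the new ring. Each product is a triazole, a five-membered ring running from C1 through N8, N2, N9 and C4 back to C1. N8 bears the fluorophenyl ring, C4 bears the hydrogen, and C1 bears the methoxymethyl group in the one product and the methoxy group in the other.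

Both media use one set of geometries, optimised in the gas phase; every barrier below is an electronic energy at B3LYP-D3(BJ)/def2-SVP; two barriers that lie 1.0 kcal/mol or less apart count as too close to call; either member's barrier starts from the separated molecules.

The methoxymethyl member comes to a barrier of 10.1 kcal/mol in the gas phase, the methoxy member to one of 12.5 kcal/mol: the two lie 2.4 kcal/mol apart, and the methoxymethyl member has the lower barrier.

In a conductor-like polarizable continuum model of acetonitrile the calculation gives 12.7 kcal/mol for the methoxymethyl member and 14.7 kcal/mol for the methoxy member: the methoxymethyl member has the lower barrier, by 2.0 kcal/mol.

Between the gas phase and the conductor-like model of acetonitrile the two barriers move by +2.6 kcal/mol (the methoxymethyl member) and +2.2 kcal/mol (the methoxy member); the gap, the methoxy member's barrier less the methoxymethyl member's, goes from +2.4 kcal/mol to +2.0 kcal/mol: a move of 0.4 kcal/mol.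

Taking the counted pairs of the class together, 420 pairs of 327 reactions, barriers move by 2.0 kcal/mol in the median, gaps by 0.3 kcal/mol, each taken without its sign; in eight of ten pairs the gap moves by 0.8 kcal/mol at most; of the 226 pairs whose gap is called in the gas phase, the order in the conductor-like model of acetonitrile is the same in 185, the reverse in none and too close to call in 41; the count takes in this pair too.

If a further pair of this class is in question, carry the gap over from the gas phase to the conductor-like model of acetonitrile unchanged and allow 0.8 kcal/mol, which covers eight cases of ten; a barrier by itself moves by 2.0 kcal/mol in the median, at least twice as far as a gap (0.3 kcal/mol); these numbers leave aside how near the continuum model comes to the truth.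

For this pair the gap's move is 0.4 kcal/mol: within the 0.8 kcal/mol that covers eight cases of ten; and the order stands: the lower barrier is the methoxymethyl member's in the gas phase and in the conductor-like model of acetonitrile.

How often such an estimate holds was counted on some computed cases of the class; for further cases it may hold less often.

Outside that comparison, on the same geometries, the more reliable ωB97M-V/def2-TZVP gives gas-phase barriers of 17.4 kcal/mol for the methoxymethyl member and 18.2 kcal/mol for the methoxy member. By those values the two barriers are too close to rank. In acetonitrile, by the same solvent shifts as above, they become 20.0 kcal/mol for the methoxymethyl member and 20.4 kcal/mol for the methoxy member, so there the two barriers are too close to rank.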